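The forecaster saw the drawn structures, the list of bonds that change, the level and the medium, and nothing of the computed energies or geometries. The reactant `C[CH:1]1NC[CH:9]([OH:5])[O:2][CH:7]1O` is a saturated ring of six atoms as drawn, holding one nitrogen and the oxygen O2. C9 carries the hydroxyl group made of O5 and H5, and C7 carries a second hydroxyl group. C1 bears the methyl group and is joined to C7. The products are `O[CH:7]=[O:2]`, which keeps C7 and O2, and the open chain `C[CH2:1]NC[CH:9]=[O:5]`, which keeps C1, C9 and O5. Reading one side against the other, C1-H5 forms, while O5-H5, C9-O2 and C7-C1 break. C9-O5 rises to a double bond, and C7-O2 rises to a double bond. The atoms H5, O5, C9, O2, C7 and C1 are linked in a closed loop once H5 reaches C1.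

The forecaster reasoned that the hydroxyl hydrogen would cross from O5 to C1 while the two sigma bonds of the loop give way. It reasoned that the lone pairs on the neighbouring oxygen and nitrogen atoms should ease the build-up of the new carbonyl group at C7, but it was mistaken to count the nitrogen, which is bonded to the saturated C1 and not to C7. The forecaster argued that moving a hydrogen from oxygen to a saturated carbon while a carbon-carbon bond opens should be costly, and that the barrier should therefore lie above what it expected for hydrogen shifts between heteroatoms. For the geometry, the forecaster pictured H5 roughly midway between O5 and C1, so the new bond to C1 should still be stretched beyond a normal bond of its kind. The forecaster thought that C7-C1 should be clearly elongated, since it assumed the carbon-carbon cleavage would trail the hydrogen motion slightly. The forecaster judged that the energy released should pull the saddle point toward the reactant side, while the stretching required would push it the other way, and it concluded that the transition state would be central.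

At the optimised saddle point the reacting atoms form a ring of six atoms, and the vibrational analysis there returns a single imaginary frequency of 1556i cm-1. The hydrogen in flight is located by O5-H5 at 1.26 Å at the transition state and C1-H5 at 1.36 Å. On the new bond to carbon, the forecast of 1.45 Å for C1-H5 came out 0.09 Å too long, which counts as a hit. The carbon-carbon bond starts with C7-C1 at 1.57 Å at the reactant end of the path, and the saddle point has C7-C1 at 2.23 Å at the transition state. The forecast of 2.10 Å for C7-C1 came out 0.13 Å too short, which counts as a hit. The ring carbon-oxygen bond is found with C9-O2 at 1.58 Å.

The energies need a convention: unless something else is named, an energy here is an electronic energy at B3LYP-D3(BJ)/def2-SVP in the gas phase, and a barrier is counted from the minimum at the reactant end of the path. Single points on the same structures yield a barrier of 71.4 kcal/mol in electronic energy above the minimum at the reactant end of the path at M06-2X/def2-TZVP//B3LYP-D3(BJ)/def2-SVP in the gas phase. A second functional returns a barrier of 69.6 kcal/mol in electronic energy above the minimum at the reactant end of the path at ωB97M-V/def2-TZVP//B3LYP-D3(BJ)/def2-SVP in the gas phase. The optimisation itself leaves a barrier of 63.8 kcal/mol in electronic energy above the minimum at the reactant end of the path at B3LYP-D3(BJ)/def2-SVP in the gas phase. For this height, the blind forecast of 51.0 kcal/mol for the barrier in electronic energy above the minimum at the reactant end of the path at B3LYP-D3(BJ)/def2-SVP in the gas phase came out 12.8 kcal/mol too low.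

What remains is how far the bonds have come; by bond order is meant the Wiberg bond order in the IAO basis, by charge the IAO charge. In the calculation, C7-C1 has made 64% of its change in bond order at the transition state, and C9-O2 has made 31% of its change in bond order. For the two bonds to hydrogen, O5-H5 has made 53% of its change in bond order, and C1-H5 has made 44% of its change in bond order. By this measure C7-C1 is ahead of both, so the guess that the carbon-carbon cleavage would trail the hydrogen motion does not hold. Over the set, the four forming and breaking bonds have made 48% of their change in bond order on average. Regarding the place of the saddle point on the path, the blind forecast that the transition state would be central holds: the transition state is central.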